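Student: People quote "the barrier" for a step as if it were one number, so which number is it for this ring closure?

Tutor: Start from the bonds that have to be made and broken in `C/[N:6]=[CH:1]/[N-:9][N+:5]#[C:2]c1cccc(C(F)(F)F)c1>>C[n:6]1[cH:1][n:9][n:5][c:2]1-c1cccc(C(F)(F)F)c1`. C2-N6 forms, and that new bond closes the ring. No bond breaks outright. C2-N5 goes from triple to double, C1-N6 drops to a single bond, and N9-C1 rises to a double bond. The formal charges on N9 and N5 are gone in the product, while the methyl group stays on N6 and the aryl ring with its trifluoromethyl group stays on C2. The step drawn here, read from left to right, is a ring closure of an N-imidoyl nitrile imine to a 4H-1,2,4-triazole.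

Three questions are open now. How high is the saddle point of this closure? Which kind of energy is that height written in? And from which point on the reactant side is it counted?

We need a convention before any value. Unless something else is named, an energy here is an electronic energy at ωB97M-V/def2-TZVP on geometries from B3LYP-D3(BJ)/def2-SVP in the gas phase and a barrier is counted from the reactant at its lowest located minimum. On that footing the closure has a barrier of 4.6 kcal/mol at ωB97M-V/def2-TZVP//B3LYP-D3(BJ)/def2-SVP in the gas phase, in electronic energy, above the reactant at its lowest located minimum.

Now walk through the kinds of energy, one at a time. The vibrations bring in their zero-point term, and the calculation arrives at a barrier of 4.1 kcal/mol at ωB97M-V/def2-TZVP//B3LYP-D3(BJ)/def2-SVP in the gas phase, in electronic energy with zero-point energy, above the reactant at its lowest located minimum.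

The enthalpy of activation is the enthalpy difference between the transition state and the reactant, with the thermal terms included. For this step it appears as a barrier of 3.6 kcal/mol at ωB97M-V/def2-TZVP//B3LYP-D3(BJ)/def2-SVP in the gas phase, in enthalpy, above the reactant at its lowest located minimum.

Free energy is the next kind, and here the closure has a barrier of 5.3 kcal/mol at ωB97M-V/def2-TZVP//B3LYP-D3(BJ)/def2-SVP in the gas phase, in free energy (harmonic, 1 atm), above the reactant at its lowest located minimum. Treating the low modes differently gives a barrier of 4.9 kcal/mol at ωB97M-V/def2-TZVP//B3LYP-D3(BJ)/def2-SVP in the gas phase, in free energy (low modes after Grimme, 1 atm), above the reactant at its lowest located minimum.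

The standard state is the last choice on this road. With the harmonic treatment the step shows a barrier of 5.3 kcal/mol at ωB97M-V/def2-TZVP//B3LYP-D3(BJ)/def2-SVP in the gas phase, in free energy (harmonic, 1 M), above the reactant at its lowest located minimum, and with the low modes treated after Grimme it shows a barrier of 4.9 kcal/mol at ωB97M-V/def2-TZVP//B3LYP-D3(BJ)/def2-SVP in the gas phase, in free energy (low modes after Grimme, 1 M), above the reactant at its lowest located minimum.

The same comparison exists on the level used for the geometries, too: at B3LYP-D3(BJ)/def2-SVP in the gas phase, free energy (low modes after Grimme, 1 atm) in place of electronic energy moves the barrier, counted from the reactant at its lowest located minimum, by 0.3 kcal/mol: the two values count as about the same.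

That leaves the starting point. Up to here, every count began at the reactant at its lowest located minimum. The path has a minimum of its own at its reactant end, and from there the calculation places a barrier of 4.4 kcal/mol at ωB97M-V/def2-TZVP//B3LYP-D3(BJ)/def2-SVP in the gas phase, in electronic energy, above the minimum at the reactant end of the path.

Finally, where does the step lead? The closure has a reaction energy of -61.9 kcal/mol at ωB97M-V/def2-TZVP//B3LYP-D3(BJ)/def2-SVP in the gas phase, in electronic energy, between the minima at the two ends of the path. The geometry level has a reaction energy of -53.2 kcal/mol at B3LYP-D3(BJ)/def2-SVP in the gas phase, in electronic energy, between the minima at the two ends of the path.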